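Student: What does it take to turn these two molecules into the bridged product?

Tutor: How far must the two new bonds get at the transition state, and what price is paid for getting there? Begin with the drawing: `CO[c:8]1o[cH:5][cH:9][cH:3]1.CCC(=O)/[CH:1]=[CH:2]\C>>CCC(=O)[C@H:1]1[C@@H:5]2O[C@@:8](OC)([CH:3]=[CH:9]2)[C@H:2]1C`.

The step drawn here, read from left to right, is a Diels-Alder reaction.

Partner A is `CO[c:8]1[cH:3][cH:9][cH:5]o1`, which bears C3, C5, C8 and C9, and partner B is `C/[CH:2]=[CH:1]\C(=O)CC`, which bears C1 and C2.

Read the atoms one at a time. C8 bears the methoxy group and the ring oxygen, while C5 bears a hydrogen and the same oxygen. On the other side, C1 carries the propanoyl group and C2 carries a methyl group. Two bonds form, C8-C2 and C5-C1, and the ring oxygen ends up as a bridge between C5 and C8. The drawn product also shows a reshuffling of the remaining bonds: C3-C9 rises to a double bond, and C8-C3, C9-C5 and C2-C1 each drop to a single bond.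

Now the open questions. With such different ends, how do the two new bonds compare at the transition state? Which partner hands over electrons? What does it cost to bend each partner into shape?

Take the geometry next. At the transition state the reacting atoms form a ring of six atoms, and its shape is endo. The optimised structure has C8-C2 at 2.00 Å and C5-C1 at 2.24 Å at the transition state.

The charges are IAO charges and the bond orders are of Wiberg's kind, in the IAO basis, at B3LYP-D3(BJ)/def2-SVP.

The bond order of C8-C2 at the transition state, 0.48, is larger than that of C5-C1, 0.36. C8-C2 stands at 53% of its change in bond order at the transition state, and C5-C1 stands at 38% of its change in bond order. The two forming bonds have made 45% of their change in bond order on average. Inside the ring of partner A, the saddle point has C3-C9 with a bond order of 1.58, C8-C3 with a bond order of 1.19 and C9-C5 with a bond order of 1.29. Where does that place it along the path? This is a central transition state, and the path has a single stage.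

And the electrons? Partner A has given up 0.17 e of charge at the transition state, and partner B has taken up 0.17 e of charge at the transition state.

The setting, unless another is named: electronic energy with zero-point energy, ωB97M-V/def2-TZVP//B3LYP-D3(BJ)/def2-SVP, the gas phase, with a barrier measured from the separated molecules.

How do the frontier orbitals of the two partners line up? The gap from the HOMO of partner A to the LUMO of partner B at B3LYP-D3(BJ)/def2-SVP, 4.0 eV, is smaller than the gap from the HOMO of partner B to the LUMO of partner A at B3LYP-D3(BJ)/def2-SVP, 7.3 eV.

What about the bending? The electronic distortion energy of partner B at B3LYP-D3(BJ)/def2-SVP in the gas phase, 14.9 kcal/mol, is smaller than that of partner A, 25.6 kcal/mol. Set against this cost is an electronic interaction energy of -24.8 kcal/mol between the two distorted partners at the transition state at B3LYP-D3(BJ)/def2-SVP in the gas phase. The 25.6 kcal/mol of electronic energy to distort partner A, the 14.9 kcal/mol of electronic energy to distort partner B and the electronic interaction energy of -24.8 kcal/mol between them add up to the barrier of 15.7 kcal/mol in electronic energy above the separated molecules at B3LYP-D3(BJ)/def2-SVP in the gas phase.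

How high is the barrier, then? The calculation gives a barrier of 20.4 kcal/mol in electronic energy with zero-point energy above the separated molecules at ωB97M-V/def2-TZVP//B3LYP-D3(BJ)/def2-SVP in the gas phase.

And where does the step end? It ends with a reaction energy of -13.3 kcal/mol in electronic energy with zero-point energy between the separate, relaxed molecules of the two sides at ωB97M-V/def2-TZVP//B3LYP-D3(BJ)/def2-SVP in the gas phase.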